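At the saddle point of this step, which bonds have actually moved, and which are still waiting?

The structures come first: `C[Se:4]c1cccc(F)c1.FC(F)(F)[C:8](=[O:6])[O:3][OH:2]>>C[Se@:4](c1cccc(F)c1)=[O:2].FC(F)(F)[C:8]([OH:6])=[O:3]`. The step drawn here, read from left to right, is an oxidation of a selenide to the selenoxide by a peracid. Partner A is `C[Se:4]c1cccc(F)c1`, which bears Se4, and partner B is `[O:6]=[C:8]([O:3][OH:2])C(F)(F)F`, which bears O2, O3, O6, C8 and H2.

Read off the drawing, Se4 carries a methyl group and a benzene ring with one fluorine on it. O2 is bonded to O3 and to H2, and O3 is bonded to C8, which also bears the trifluoromethyl group and O6. Two bonds have to form, Se4-O2 and H2-O6, and two have to break, O2-H2 and O2-O3. H2 has to pass from O2 to O6. In the drawing, C8-O6 drops to a single bond and O3-C8 rises to a double bond.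

Does anything stand between the two ends? The path runs in one stage. What, then, does the saddle point look like? The optimised structure has 2.47 Å for Se4-O2 and 1.87 Å for H2-O6 and 0.99 Å for O2-H2 and 1.68 Å for O2-O3 at the transition state.

How far has each bond come? Bond orders are Wiberg bond orders in the IAO basis and charges are IAO charges, at B3LYP-D3(BJ)/def2-SVP. Of the bonds that form, Se4-O2 has made 23% of its change in bond order at the transition state, and H2-O6 has made 12% of its change in bond order. Of the bonds that break, O2-O3 has made 32% of its change in bond order, while O2-H2 has made -5% of its change in bond order. What is the sequence along the whole path? Along the path O2-O3 changes before O2-H2, and along the path H2-O6 and O2-H2 change together.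

Which partner gives up electrons on the way to this point? Partner A has given up 0.29 e of charge at the transition state, and partner B has taken up 0.29 e of charge at the transition state. The selenium atom itself goes from a charge of 0.23 e on Se4 at the reactant end of the path to a charge of 0.37 e on Se4 at the transition state.

Where between reactant and product does the structure lie? The saddle point is early, and on average the four forming and breaking bonds stand at 16% of their change in bond order at the transition state.

Two things remain to be known: the height of the climb, and where the step ends. For both, unless the sentence names something else, read every energy as free energy (low modes after Grimme, 1 atm) at B3LYP-D3(BJ)/def2-TZVP on geometries from B3LYP-D3(BJ)/def2-SVP in the gas phase and every barrier as measured from the complex of the two partners. The calculation gives a barrier of 4.0 kcal/mol at B3LYP-D3(BJ)/def2-TZVP//B3LYP-D3(BJ)/def2-SVP in the gas phase, in free energy (low modes after Grimme, 1 atm), above the complex of the two partners. The step closes with a -47.1 kcal/mol reaction energy at B3LYP-D3(BJ)/def2-TZVP//B3LYP-D3(BJ)/def2-SVP in the gas phase, in free energy (low modes after Grimme, 1 atm), between the minima at the two ends of the path.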